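Isobutyl member: `CC(C)C/[CH:7]=[CH:8]/[CH2:5][SiH:3](C)C>>CC(C)C[C@H:7]([CH:8]=[CH2:5])[SiH:3](C)C`. 4-fluorophenyl member: `C[SiH:3](C)[CH2:5]/[CH:8]=[CH:7]/c1ccc(F)cc1>>C[SiH:3](C)[C@@H:7](c1ccc(F)cc1)[CH:8]=[CH2:5]`. The two reactions drawn here belong to one class: read from left to right, each is a 1,3-silyl shift of an allylsilane.

Same in the isobutyl member and the 4-fluorophenyl member: a dimethylsilyl group, with silicon Si3 carrying one hydrogen and two methyl groups, stands on the methylene carbon C5. C5 is bonded to C8, and C8 is double-bonded to C7; each of these two alkene carbons carries one hydrogen. The silyl group shifts from one end of this three-carbon unit to the other. Si3-C7 forms and Si3-C5 breaks. C5-C8 rises to a double bond, and C8-C7 drops to a single bond. The one group that differs stands directly on C7, a reacting atom that gains a bond to silicon. In the isobutyl member it is an isobutyl chain, attached through its methylene carbon. In the 4-fluorophenyl member it is a benzene ring with fluorine at the position opposite C7. Each product is a terminal alkene: C5 is now a methylene end, and C5 and C8 form a vinyl group on C7. C7 carries four different groups in each product: hydrogen, the silyl group, the vinyl group and the varied group. Each product is drawn as one stereoisomer at that carbon.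

Either member's barrier starts from the reactant at its lowest located minimum; the geometries come from B3LYP-D3(BJ)/def2-SVP for both kinds of energy, the harmonic frequencies from the same level; no lower barrier is named where the two lie within 1.0 kcal/mol; the numbers compared are barriers at B3LYP-D3(BJ)/def2-SVP in the gas phase; 298.15 K and 1 atm, ideal gas, are the conditions of the free energies. The isobutyl member comes to a barrier of 51.3 kcal/mol in electronic energy, the 4-fluorophenyl member to one of 48.6 kcal/mol; the 4-fluorophenyl member's is the lower by 2.7 kcal/mol. The isobutyl member's barrier stands at 51.3 kcal/mol and the 4-fluorophenyl member's at 48.6 kcal/mol in free energy; the gap is 2.7 kcal/mol, and the lower barrier is the 4-fluorophenyl member's. The change from electronic energy to free energy moves the isobutyl member's barrier by 0.0 kcal/mol and the 4-fluorophenyl member's by 0.0 kcal/mol: taken as the 4-fluorophenyl member's barrier less the isobutyl member's, the gap is -2.7 kcal/mol before the change and after, the same to the tenth. Over 245 counted pairs, made of 186 reactions of this class, a barrier's move has a median size of 0.4 kcal/mol, a gap's move one of 0.3 kcal/mol, and eight of ten gaps move by no more than 0.6 kcal/mol; of the 158 pairs whose gap is called in electronic energy, the order in free energy is the same in 145, the reverse in none and too close to call in 13; this pair is among those counted. When a further pair of the class is taken up, the gap in electronic energy carries over to free energy as it is, within 0.6 kcal/mol in eight cases of ten; the barriers themselves move somewhat further: 0.4 kcal/mol in the median against 0.3 kcal/mol, less than twice as far; these numbers are on the change of the kind of energy alone, not on how true the harmonic treatment is. Worked on this pair: a move of 0.0 kcal/mol, within the allowance of 0.6 kcal/mol; and the order stands: the lower barrier is the 4-fluorophenyl member's in electronic energy and in free energy.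

How often such an estimate holds was counted on some computed cases of the class; for further cases it may hold less often.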